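To be made in `CC[S@@:9]([CH2:8][CH:7]=[CH2:6])=[O:2]>>CC[S:9][O:2][CH2:6][CH:7]=[CH2:8]` is C6-O2, to be broken C8-S9. The step drawn here, read from left to right, is a [2,3]-sigmatropic rearrangement of an allylic sulfoxide or selenoxide (the Mislow-Evans type). The reactant is an allyl ethyl sulfoxide: S9 bears an ethyl group, the oxygen O2 and the methylene carbon C8, and the drawing gives S9 a defined configuration. C8 is joined to C7, and C7 carries the terminal methylene C6 through a double bond. The product is a sulfenate ester, in which S9 has two neighbours, the ethyl group and O2, and O2 is joined to the methylene carbon C6. C7-C8 rises to a double bond, C6-C7 drops to a single bond, and S9-O2 drops to a single bond. At the saddle point the reacting atoms form a ring of five atoms. A solvent model enters by single points alone, on the geometries optimised in the gas phase; the level is B3LYP-D3(BJ)/def2-SVP throughout, and the kind of energy is electronic; the zero of every barrier is the reactant at its lowest located minimum. The barrier of this step is 13.6 kcal/mol in the gas phase, 15.3 kcal/mol in a conductor-like polarizable continuum model of toluene: a change of +1.7 kcal/mol. Across the 157 steps counted in this class, the median shift of the barrier is +1.5 kcal/mol; eight of ten lie between +1.0 kcal/mol and +1.8 kcal/mol; this step belongs to those counted and lies within that span. If a further step of this class is in question, add 1.5 kcal/mol to the value in the gas phase, and the result estimates that step's barrier in the conductor-like model of toluene, plus or minus 0.5 kcal/mol (so far does the span reach from its median); no error of a continuum model is in that margin, only the spread of the shift. For the step at hand, 13.6 kcal/mol plus 1.5 kcal/mol gives 15.1 kcal/mol; computed in the conductor-like model of toluene, the barrier is 15.3 kcal/mol; the two lie 0.2 kcal/mol apart, inside the margin; the barrier in the gas phase, left as it is, lies 1.7 kcal/mol from the value computed in the conductor-like model of toluene. B3LYP-D3(BJ)/def2-SVP puts this step's gas-phase barrier too low: on the same geometries ωB97M-V/def2-TZVP gives 26.6 kcal/mol.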